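`C[C:4]1(C)[C:5](c2c(F)c(F)c(F)c(F)c2F)=[CH:8][CH2:6][S:9]1(=O)=O`

A: Begin with the bonds: C4-S9 and C6-S9 are the two that have to break in `C[C:4]1(C)[C:5](c2c(F)c(F)c(F)c(F)c2F)=[CH:8][CH2:6][S:9]1(=O)=O>>C[C:4](C)=[C:5](c1c(F)c(F)c(F)c(F)c1F)[CH:8]=[CH2:6].O=[S:9]=O`. As drawn, from left to right, this step is a cheletropic loss of sulfur dioxide from a 3-sulfolene to a diene.

B: What sits on those atoms?

A: The reactant is a five-membered ring closed through the sulfur, which carries two oxygens. C4 bears two methyl groups and is joined to C5, which bears the pentafluorophenyl ring. C6 is a methylene group joined to C8, and C5-C8 is the double bond of the five-membered ring.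

B: And the carbon chain that stays behind?

A: As drawn, C4-C5 and C8-C6 rise to double bonds, and C5-C8 drops to a single bond.

B: So the questions are open. Do the two bonds to sulfur go in one event or in turn, how long are they at the saddle point, and where on the way does that point lie?

A: Take the lengths. The ring starts out with C4-S9 measuring 1.89 Å at the reactant end of the path and C6-S9 measuring 1.84 Å. Next comes lengths of 2.29 Å for C4-S9 and 2.42 Å for C6-S9 at the transition state.

B: And in bond order, how far has each come?

A: Bond orders are Wiberg bond orders in the IAO basis and charges are IAO charges, at B3LYP-D3(BJ)/def2-SVP. C4-S9 stands at 54% of its change in bond order at the transition state, and C6-S9 stands at 61% of its change in bond order. The bond order of C4-S9 at the transition state, 0.34, and that of C6-S9, 0.29, are about the same.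

B: What of the three carbon bonds in the chain?

A: The saddle point has C4-C5 with a bond order of 1.27 at the transition state, C8-C6 with a bond order of 1.43 and C5-C8 with a bond order of 1.44.

B: Where does it lie between the two ends, and do the changes come in one go or in parts?

A: The saddle point is central. Along the path the bonds change in one stage, with a synchronicity of 0.93 at the transition state.

B: The sulfur is giving up its two carbon partners. What becomes of the charges on these atoms?

A: The calculation has S9 with a charge of 1.88 e at the reactant end of the path and S9 with a charge of 1.48 e at the transition state. One carbon shows C4 with a charge of -0.12 e at the reactant end of the path and C4 with a charge of 0.00 e at the transition state. The other shows C6 with a charge of -0.44 e at the reactant end of the path and C6 with a charge of -0.32 e at the transition state.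

B: How high is the climb to that saddle point?

A: Energies are given in electronic energy at ωB97M-V/def2-TZVP//B3LYP-D3(BJ)/def2-SVP in the gas phase and a barrier is counted from the reactant at its lowest located minimum, unless something else is named. The calculation gives a barrier that comes to 35.9 kcal/mol in electronic energy above the reactant at its lowest located minimum at ωB97M-V/def2-TZVP//B3LYP-D3(BJ)/def2-SVP in the gas phase.

B: And where does the step end?

A: With the diene and sulfur dioxide apart, the end lies at a reaction energy that comes to 17.0 kcal/mol in electronic energy between the separate, relaxed molecules of the two sides at ωB97M-V/def2-TZVP//B3LYP-D3(BJ)/def2-SVP in the gas phase.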